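`COC(=O)[c:9]1[cH:3][cH:1][cH:8][c:4]([O:2][CH2:11][CH:5]=[CH2:12])[cH:13]1`

The benzene ring of the reactant carries two groups, an allyloxy group on C4 and a methyl ester group on C9, and these two carbons flank C13, which bears a hydrogen: `COC(=O)[c:9]1[cH:3][cH:1][cH:8][c:4]([O:2][CH2:11][CH:5]=[CH2:12])[cH:13]1>>COC(=O)[C:9]1=[CH:3][CH:1]=[CH:8][C:4](=[O:2])[C@@H:13]1[CH2:12][CH:5]=[CH2:11]`. As drawn, from left to right, this step is a Claisen-type [3,3]-sigmatropic rearrangement of an allyl vinyl or allyl aryl ether, sulfide or amine.

The ether oxygen O2 links C4 to the methylene carbon C11 of the allyl group, and C11 is joined through C5 to the terminal methylene carbon C12, with the double bond of the allyl group between C5 and C12. C8, the other ring neighbour of C4, bears a hydrogen, as do C1 and C3. The ester group stands directly on C9, one bond away from C13, the carbon that takes the new bond. Along the chain C13, C4, O2, C11, C5, C12, the drawn structures show one carbon-carbon bond forming and one carbon-oxygen bond breaking: C13-C12 forms and O2-C11 breaks. At the saddle point these six reacting atoms stand in a ring of chair shape. In the allyl part, C11-C5 rises to a double bond and C5-C12 drops to a single bond. At the oxygen, C4-O2 rises to a double bond. Around the ring, C13-C4, C9-C13, C4-C8 and C1-C3 each drop to a single bond, while C8-C1 and C3-C9 each rise to a double bond. The product is a cyclic dienone: C4 is now a ketone carbon, and C13 is a stereocentre bearing the hydrogen and the allyl group, attached through C12, with C11 as its new terminal methylene end.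

Gas phase, electronic energies, barriers from the reactant at its lowest located minimum; the geometries come from B3LYP-D3(BJ)/def2-SVP. At B3LYP/def2-SVP this step's barrier is 37.5 kcal/mol, at B3LYP-D3(BJ)/def2-SVP 33.4 kcal/mol: a move by -4.1 kcal/mol. The 2,091 steps of its class computed alike show -3.3 kcal/mol in the median for that change, eight of ten between -5.2 kcal/mol and -1.6 kcal/mol: this step lies inside that span. What to allow for on a next step of this class computed alike: 1.9 kcal/mol around the barrier at B3LYP/def2-SVP with the class's median added, as in eight of ten or more of these steps. Held against this step: the sum, 34.2 kcal/mol, lies 0.8 kcal/mol from the barrier at B3LYP-D3(BJ)/def2-SVP, 33.4 kcal/mol: inside the allowance.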